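`Fc1cc(F)cc([CH2:1][OH:2])c1.C[N:8]=[CH2:4]`

If we change only the ring on C1, what happens to the barrier for moving two hydrogens from an alcohol onto an imine?

Let us put the 3,5-difluorophenyl member on the board: `Fc1cc(F)cc([CH2:1][OH:2])c1.C[N:8]=[CH2:4]>>Fc1cc(F)cc([CH:1]=[O:2])c1.C[NH:8][CH3:4]`. The alcohol `[OH:2][CH2:1]c1cc(F)cc(F)c1` meets the imine `[CH2:4]=[N:8]C`. H2 moves from O2 to N8, and H1 moves from C1 to C4. Two bonds form, H1-C4 and H2-N8, and two break, H1-C1 and O2-H2. C1-O2 rises to a double bond in the aldehyde `O=Cc1cc(F)cc(F)c1`, and C4-N8 drops to a single bond in the amine `CNC`.

Now we rub out the ring and draw the oxazol-2-yl member: the alcohol `[OH:2][CH2:1]c1ncco1`, the same imine, and the aldehyde `[O:2]=[CH:1]c1ncco1` on the far side of the arrow. That is the one change. The group is attached directly to C1, an atom that gives up its bond to H1. H2 leaves O2, and O2 is bonded to C1.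

We have three questions on the board. How high is each barrier? How far has each of the four bonds come at each transition state? Where does each step end?

For all that follows, the level is ωB97M-V/def2-TZVP//B3LYP-D3(BJ)/def2-SVP in the gas phase, the energies are given in electronic energy and a barrier is counted from the separated molecules, unless something else is named. In the calculation, going from the 3,5-difluorophenyl member to the oxazol-2-yl member raises the barrier in electronic energy above the separated molecules at ωB97M-V/def2-TZVP//B3LYP-D3(BJ)/def2-SVP in the gas phase by 3.2 kcal/mol, from 26.2 kcal/mol to 29.4 kcal/mol.

We turn to the saddle points, and for the progress of the bonds, by bond order is meant the Wiberg bond order in the IAO basis, at B3LYP-D3(BJ)/def2-SVP. We start at C1, where the ring is attached. How does H1-C1 stand against H1-C4, the bond that H1 is moving into? H1-C1 and H1-C4 are about equally far along at the transition state of the 3,5-difluorophenyl member, and at the transition state of the oxazol-2-yl member, H1-C1 and H1-C4 are about equally far along.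

What about the other hydrogen, with O2-H2 and H2-N8? At the transition state of the 3,5-difluorophenyl member, O2-H2 and H2-N8 are about equally far along, and at the transition state of the oxazol-2-yl member, O2-H2 and H2-N8 are about equally far along.

How do the two hydrogens compare with each other? At the transition state of the 3,5-difluorophenyl member, O2-H2 is further along than H1-C1, and O2-H2 is further along than H1-C1 at the transition state of the oxazol-2-yl member. On the nitrogen and carbon side of the imine, H2-N8 is further along than H1-C4 at the transition state of the 3,5-difluorophenyl member, and H2-N8 is further along than H1-C4 at the transition state of the oxazol-2-yl member.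

Now we set the two saddle points next to each other on the board. The two members are about the same in the H1-C4 distance, the H2-N8 distance, the H1-C1 distance, the O2-H2 distance, the share of its change in bond order that H1-C4 has made, the share of its change in bond order that H2-N8 has made, the share of its change in bond order that H1-C1 has made and the share of its change in bond order that O2-H2 has made, all at the transition state. As for the position along the path, the transition state is central in both members.

Where does each step end? As computed, the reaction energy in electronic energy between the separate, relaxed molecules of the two sides at ωB97M-V/def2-TZVP//B3LYP-D3(BJ)/def2-SVP in the gas phase for the oxazol-2-yl member, -4.2 kcal/mol, is higher than that for the 3,5-difluorophenyl member, -8.7 kcal/mol.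

And the two barriers from the geometry optimisation? The barrier in electronic energy above the separated molecules at B3LYP-D3(BJ)/def2-SVP in the gas phase for the oxazol-2-yl member, 18.3 kcal/mol, is higher than that for the 3,5-difluorophenyl member, 15.4 kcal/mol.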